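`CC(C)/[CH:4]=[S+:7]/[O-:2].CS[C:9](C)=[CH2:8]`

How far does the barrier of this ring closure move when C9 of the alkene carries a methylthio group in place of an ethyl group?

Take the methylthio member as drawn: `CC(C)/[CH:4]=[S+:7]/[O-:2].CS[C:9](C)=[CH2:8]>>CS[C@:9]1(C)[O:2][S:7][C@H:4](C(C)C)[CH2:8]1`. The molecule `CC(C)/[CH:4]=[S+:7]/[O-:2]` meets the alkene `[CH2:8]=[C:9](C)SC`. Two bonds must form, C4-C8 and O2-C9, and C4-S7 and C8-C9 each drop to a single bond. The product `CS[C@@:9]1(C)[CH2:8][C@@H:4](C(C)C)[S:7][O:2]1` has a ring of five atoms: C4, S7, O2, C9 and C8. The ethyl member uses the alkene `[CH2:8]=[C:9](C)CC` and differs in that one group alone. The group sits directly on C9, an atom that gains a bond, and C8, the methylene end, is its neighbour.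

Three things are open. What happens to the barrier? Which new bond answers to the change? Do the two new bonds still move evenly?

What follows is electronic energy at ωB97M-V/def2-TZVP on geometries from B3LYP-D3(BJ)/def2-SVP in the gas phase, with each barrier counted from the separated molecules, wherever nothing else is named. In the calculation, going from the ethyl member to the methylthio member lowers the barrier in electronic energy above the separated molecules at ωB97M-V/def2-TZVP//B3LYP-D3(BJ)/def2-SVP in the gas phase by 5.7 kcal/mol, from 17.0 kcal/mol to 11.3 kcal/mol.

Now the two transition states. By bond order is meant the Wiberg bond order in the IAO basis, at B3LYP-D3(BJ)/def2-SVP. Start with O2-C9, the bond that forms on the carbon carrying the group. How far has it come? The share of its change in bond order that O2-C9 has made at the transition state of the ethyl member, 25%, is larger than that at the transition state of the methylthio member, 17%. Then the bond at the methylene end, C4-C8. The share of its change in bond order that C4-C8 has made at the transition state of the ethyl member, 39%, is smaller than that at the transition state of the methylthio member, 48%. Inside the methylthio member, C4-C8 is further along than O2-C9 at the transition state of the methylthio member.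

How evenly do the two bonds change? The synchronicity at the transition state of the ethyl member, 0.78, is larger than that at the transition state of the methylthio member, 0.52. And how far has the step come overall? The mean share of their change in bond order that the two forming bonds have made at the transition state of the ethyl member, 32%, and that at the transition state of the methylthio member, 33%, are about the same, and the transition state is early in both members.

Where does the step end? The reaction energy in electronic energy between the separate, relaxed molecules of the two sides at ωB97M-V/def2-TZVP//B3LYP-D3(BJ)/def2-SVP in the gas phase for the ethyl member, -38.2 kcal/mol, and that for the methylthio member, -37.2 kcal/mol, are about the same.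

A second look at the two barriers comes from the method behind the geometries, where the barrier in electronic energy above the separated molecules at B3LYP-D3(BJ)/def2-SVP in the gas phase for the methylthio member, -0.9 kcal/mol, is lower than that for the ethyl member, 6.4 kcal/mol.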